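Which bonds change when methanimine meets this hemiaminal, and what does the step make?

Let us take it from the drawing, which is `[NH:2]=[CH2:5].C=[CH:9][C:6](N)(C(C)O)[OH:4]>>C=[CH:9][CH2:5][NH2:2].CC(O)[C:6](N)=[O:4]`. This step is classed by the bonds that change in it: a carbon-carbon bond forms, a hydrogen-nitrogen bond forms, a carbon-carbon bond breaks, a hydrogen-oxygen bond breaks, a carbon-oxygen single bond becomes a double bond and a carbon-nitrogen double bond becomes a single bond; the other members are steps that start from two molecules, taken from a public data set and computed anew, that share this pattern. Membership goes by the changing bonds and by which of them share an atom, not by what else the molecules bear; the largest member has 10 non-hydrogen atoms.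

Now look patiently at what sits on and next to the reacting atoms. One molecule, `[CH2:5]=[NH:2]`, is methanimine: C5 carries two hydrogens and a double bond to N2, and N2 carries one hydrogen. The other molecule, `C=[CH:9][C:6](N)([OH:4])C(C)O`, is the hemiaminal. Its C6 is a saturated carbon with four different substituents: the hydroxyl oxygen O4, which carries H4; an amino group; a hydroxyethyl group, joined through the carbon that also bears a methyl group and a hydroxyl group; and a vinyl group, joined through C9. C9 is the inner carbon of that vinyl group, with one hydrogen and a double bond to a methylene end.

Now the changes, bond by bond. Between the two molecules, C5-C9 forms and N2-H4 forms. Inside the hemiaminal, C6-C9 breaks and O4-H4 breaks. C6-O4 rises to a double bond, and C5-N2 drops to a single bond. At the saddle point the reacting atoms C5, N2, H4, O4, C6 and C9 form a ring of six atoms.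

Two new molecules leave the step. One is allylamine, `C=[CH:9][CH2:5][NH2:2]`, where C5 now bears the vinyl group and N2 bears two hydrogens. The other is an amide, `CC(O)[C:6](N)=[O:4]`, where C6 bears the carbonyl oxygen O4, the amino group and the hydroxyethyl group.

One level throughout, B3LYP-D3(BJ)/def2-SVP, geometries and harmonic frequencies included; 298.15 K, ideal gases at 1 atm each; in this class two molecules meet at the saddle point; each barrier is taken from the separated molecules. From electronic to Gibbs free energy a barrier adds three changes: zero-point energy, thermal enthalpy, and entropy times minus the temperature. This step has an electronic barrier of 41.9 kcal/mol; in free energy it stands at 53.5 kcal/mol: a correction of +11.6 kcal/mol. Taken alone the entropy term amounts to +12.5 kcal/mol; joining two freely moving molecules into one unit at the saddle point trades translation and rotation for vibration. 129 of this class's steps give a median correction of +11.1 kcal/mol; their middle four fifths span +9.9 kcal/mol to +12.4 kcal/mol; the step told here lies inside that range. The rule to carry over: electronic barrier plus 11.1 kcal/mol gives the barrier in free energy, within 1.3 kcal/mol for at least four in five counted steps. Checked on this step itself: 53.0 kcal/mol from the rule, 53.5 kcal/mol from the calculation, a distance of 0.5 kcal/mol, inside the margin. For steps of this kind the more reliable ωB97M-V/def2-TZVP puts the electronic barrier about 11 kcal/mol higher than B3LYP-D3(BJ)/def2-SVP does, which would make it about 53 kcal/mol for this step.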